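`Brc1ccc([C:6]2=[CH:5][CH2:8][CH2:9]2)cc1`

The bonds to be made and broken, C8-C9, C5-C8, C6-C9 and C5-C6, all lie in the four-membered ring of `Brc1ccc([C:6]2=[CH:5][CH2:8][CH2:9]2)cc1>>Brc1ccc([C:6]([CH:5]=[CH2:8])=[CH2:9])cc1`. The step drawn here, read from left to right, is an electrocyclic ring opening of a cyclobutene.

The reactant is a cyclobutene with one aryl substituent. Going round its ring, C6 is bonded to C5, C5 to C8, C8 to C9, and C9 to C6. C5-C6 is the one double bond of the ring, and the other three ring bonds are drawn single. C6 is the substituted alkene carbon: it bears the para-bromophenyl group and has no hydrogen. C5, the other alkene carbon, bears one hydrogen. C8 and C9 are the two methylene carbons of the ring, each with two hydrogens, and the bond between them lies opposite C5-C6. The bromine stands on the benzene ring, para to the carbon bonded to C6, and takes no part in any bond that changes. The benzene ring and its bromine appear unchanged on both sides of the reaction.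

C8-C9 breaks, and the ring opens. C5-C6 drops to a single bond. C5-C8 rises to a double bond, and C6-C9 rises to a double bond. No bond forms between atoms that were unbonded in the reactant, and no hydrogen changes its carbon. What is new in the product is an open chain of four carbons, in the sequence C8, C5, C6, C9, carrying two double bonds: a diene with methylene ends at C8 and C9, and with the para-bromophenyl group on C6.

On geometries from B3LYP-D3(BJ)/def2-SVP throughout: electronic energies in the gas phase, with barriers from the reactant at its lowest located minimum. This step's barrier is 35.5 kcal/mol at B3LYP-D3(BJ)/def2-SVP and 33.2 kcal/mol at B3LYP-D3(BJ)/def2-TZVP: it moves by -2.3 kcal/mol. Over 208 steps of the class, computed alike, that change has a median of -2.1 kcal/mol; its middle eight tenths run from -2.4 kcal/mol to -1.6 kcal/mol: this step lies inside that span. The barrier at B3LYP-D3(BJ)/def2-SVP with the class's median added came within 0.5 kcal/mol of the barrier at B3LYP-D3(BJ)/def2-TZVP in eight of ten or more of these steps: allow for as much on a next step of the class. This step's own sum, 33.4 kcal/mol, misses its barrier at B3LYP-D3(BJ)/def2-TZVP by 0.2 kcal/mol: within the allowance.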